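Study notes, one step. The drawn reaction: `CCC[C:7]([CH:3]=[CH2:9])=[CH2:4].FC[CH:2]=[O:1]>>CCC[C:7]1=[CH:3][CH2:9][C@H:2](CF)[O:1][CH2:4]1`. What sits where: on the diene, a propyl group stands on C7, the inner carbon bonded to the methylene end C4. C3, the other inner carbon, carries only a hydrogen and is bonded to the methylene end C9. On the aldehyde, a fluoromethyl group stands on the carbonyl carbon C2, and O1 is the carbonyl oxygen.

As drawn, from left to right, this step is a hetero-Diels-Alder reaction of a diene with a heterodienophile.

Reading the bonds: C9-C2 forms, C4-O1 forms, and a six-membered ring closes. C2-O1 drops to a single bond. C9-C3 and C7-C4 each drop to a single bond, and C3-C7 rises to a double bond.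

How high should the climb be? The forecaster reasoned that the propyl group would raise the highest occupied orbital of the diene slightly. It reasoned that the fluoromethyl group would lower the lowest unoccupied orbital of the carbonyl. The forecaster expected a carbonyl partner without strong activation to react sluggishly. It expected the fluoromethyl group to help, and it pictured a barrier somewhat below that of an unactivated all-carbon cycloaddition.

The forecaster reasoned that two pi bonds would turn into two sigma bonds within the new ring. It judged the carbonyl pi bond to be strong, and it expected less energy released than in an all-carbon cycloaddition.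

Now the energies: what follows is electronic energy at ωB97M-V/def2-TZVP on geometries from B3LYP-D3(BJ)/def2-SVP in the gas phase, with each barrier counted from the separated molecules, wherever nothing else is named. At the saddle point the reacting atoms form a ring of six atoms, and the shape is endo. The calculation gives a barrier of 21.8 kcal/mol in electronic energy above the separated molecules at ωB97M-V/def2-TZVP//B3LYP-D3(BJ)/def2-SVP in the gas phase. The blind forecast of 28.0 kcal/mol for the barrier in electronic energy above the separated molecules at ωB97M-V/def2-TZVP//B3LYP-D3(BJ)/def2-SVP in the gas phase came out 6.2 kcal/mol too high.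

How much of that depends on the level? Level after level on the same structures (the saddle point and the minima on both sides, from B3LYP-D3(BJ)/def2-SVP), the barrier in electronic energy above the separated molecules in the gas phase reads 14.2 kcal/mol at B3LYP-D3(BJ)/def2-SVP, 20.2 kcal/mol at M06-2X/6-311+G(d,p), 16.8 kcal/mol at M06-2X/6-31G(d), 21.0 kcal/mol at ωB97X-D/6-311+G(d,p) and 21.8 kcal/mol at ωB97M-V/def2-TZVP. Keeping the gaps for later: with B3LYP-D3(BJ)/def2-SVP as the reference, M06-2X/6-31G(d)//B3LYP-D3(BJ)/def2-SVP gives a barrier, counted from the separated molecules, that is 2.6 kcal/mol higher, in electronic energy in the gas phase. The next gap to note: with B3LYP-D3(BJ)/def2-SVP as the reference, M06-2X/6-311+G(d,p)//B3LYP-D3(BJ)/def2-SVP gives a barrier, counted from the separated molecules, that is 6.0 kcal/mol higher, in electronic energy in the gas phase. Then, with B3LYP-D3(BJ)/def2-SVP as the reference, ωB97X-D/6-311+G(d,p)//B3LYP-D3(BJ)/def2-SVP gives a barrier, counted from the separated molecules, that is 6.8 kcal/mol higher, in electronic energy in the gas phase.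

Where does the step lead? The step comes to a reaction energy of -31.1 kcal/mol in electronic energy between the separate, relaxed molecules of the two sides at ωB97M-V/def2-TZVP//B3LYP-D3(BJ)/def2-SVP in the gas phase. As for the overall balance, the blind forecast of -20.0 kcal/mol for the reaction energy in electronic energy between the separate, relaxed molecules of the two sides at ωB97M-V/def2-TZVP//B3LYP-D3(BJ)/def2-SVP in the gas phase came out 11.1 kcal/mol too high. The path itself ends at a reaction energy of -24.6 kcal/mol in electronic energy between the minima at the two ends of the path at ωB97M-V/def2-TZVP//B3LYP-D3(BJ)/def2-SVP in the gas phase. The geometry's own level gives a reaction energy of -23.2 kcal/mol in electronic energy between the minima at the two ends of the path at B3LYP-D3(BJ)/def2-SVP in the gas phase.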